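Which groups sit on the reacting atoms in `C[S@:5](=[O:6])[C@:9]1(c2ccco2)CCCC[CH2:2]1>>C[S:5][OH:6].c1coc([C:9]2=[CH:2]CCCC2)c1`?

The step drawn here, read from left to right, is a sulfoxide syn elimination.

The reactant is built on a cyclohexane ring. Its ring carbon C9 carries the sulfur S5 and a furan ring, joined through the furan carbon next to the furan oxygen. S5 bears a methyl group and the oxygen O6. C2, the ring neighbour of C9, is a methylene carbon with H2 and one further hydrogen.

Which bonds change, and between which atoms? H2 passes from C2 to O6: H2-O6 forms and H2-C2 breaks. C9-S5 breaks as well, S5-O6 drops to a single bond, and C2-C9 rises to a double bond.

What comes out of the step? Two molecules. One is methanesulfenic acid, with O6 between S5 and H2. The other is a cyclohexene with C9 and C2 as its alkene carbons; the furan ring stands on C9, and C2 bears a single hydrogen.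

The geometries are those optimised in the gas phase, and a solvent model enters by single-point energies on them; all barriers rest on electronic energies from B3LYP-D3(BJ)/def2-SVP; as its zero a barrier has the reactant at its lowest located minimum.

This step has a barrier of 20.7 kcal/mol in the gas phase and one of 21.9 kcal/mol in a conductor-like polarizable continuum model of toluene, and the shift is +1.2 kcal/mol.

With 106 steps of this class counted, the median shift of the barrier is +1.1 kcal/mol; eight of ten lie between +0.4 kcal/mol and +1.6 kcal/mol; this step belongs to those counted and lies within that span.

Turning to a further step of this class, to get the barrier in the conductor-like model of toluene, add 1.1 kcal/mol to the one in the gas phase, the margin being 0.7 kcal/mol, the farthest that the span runs from its median; the margin takes up the spread of the shift: how near a continuum model comes to a real solvent is another matter; the margin of this class is larger than half of its median shift (0.7 kcal/mol against 1.1 kcal/mol): in eight of ten counted steps the barrier shifts the same way, by +0.4 kcal/mol at one end and +1.6 kcal/mol at the other.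

For the step at hand, 20.7 kcal/mol plus 1.1 kcal/mol gives 21.8 kcal/mol; the barrier computed in the conductor-like model of toluene is 21.9 kcal/mol; the gap, 0.1 kcal/mol, lies inside the margin; the barrier in the gas phase, left as it is, lies 1.2 kcal/mol from the value computed in the conductor-like model of toluene. With the geometries unchanged, a better level, ωB97M-V/def2-TZVP, gives this step a gas-phase barrier of 36.9 kcal/mol.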